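`O=[C:8]=[CH2:5].FC=[C:7]=[O:4]`

Bonds to make and break, by label: C5-C7 forms and C8-O4 forms, and these are the two new bonds of this step. Nothing breaks outright: C5-C8 drops to a single bond and C7-O4 drops to a single bond. The whole reaction as drawn: `O=[C:8]=[CH2:5].FC=[C:7]=[O:4]>>O=[C:8]1[CH2:5]/[C:7](=C/F)[O:4]1`.

Now the partners, one at a time. The first is ketene itself, `O=[C:8]=[CH2:5]`. Its methylene end is C5, which carries two hydrogens and no other group. C5 is double-bonded to the central carbon C8, and C8 has a double bond to a terminal oxygen on its other side. That oxygen has no label and stands in none of the bond changes.

The second partner is fluoroketene, `FC=[C:7]=[O:4]`. Its central carbon is C7, double-bonded to the terminal oxygen O4. On its other side, C7 is double-bonded to a carbon that bears one fluorine and one hydrogen. The fluorine therefore sits one atom away from C7, on a carbon outside the list of changing bonds.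

So ketene contributes its two carbons, C5 and C8, and fluoroketene contributes C7 and O4.

The product is `O=[C:8]1[CH2:5]/[C:7](=C/F)[O:4]1`. It has a four-membered ring. Going round that ring, the atoms run C8, C5, C7, O4 and back to C8. C8 still carries its unlabelled oxygen, now as a ring carbonyl, and it is also bonded to O4, so the ring is a cyclic ester. C5 is a ring methylene with both its hydrogens, between C8 and C7. C7 is bonded to O4 and C5 within the ring, and it keeps its double bond to the fluorine-bearing carbon. That carbon stays outside the ring, with its fluorine and its hydrogen still on it, so the fluorine ends up on an exocyclic alkene carbon.

A card of this reaction's class is counted over 47 reactions that we have computed ourselves, each with a path that joins its two ends; each is, as drawn, a [2+2] cycloaddition of two ketenes to a 4-alkylidene beta-lactone (the diketene type); all of them pair two ketenes with at most one group each, and have a halogen as their varied group. Energies are electronic energies at ωB97M-V/def2-TZVP//B3LYP-D3(BJ)/def2-SVP in the gas phase; a barrier counts from the separated molecules. The card's median barrier is 13.7 kcal/mol, and eight of ten of its barriers lie between 9.3 kcal/mol and 18.6 kcal/mol. As an estimate for a member left out, the median of the others has a mean absolute error of 2.9 kcal/mol; for 40% of the members it lies within two kcal/mol. The card's estimate for this reaction, made without it, comes to 13.8 kcal/mol. The barrier from the calculation itself is 12.1 kcal/mol. Against the card's middle eight tenths this barrier lies inside the span. The estimate missed by 1.7 kcal/mol, too high; that is smaller than the card's mean error of 2.9 kcal/mol. At the saddle point, C5-C7: between 1.64 Å and 1.92 Å in eight of ten of the card's reactions, 1.79 Å by the card's estimate, 1.60 Å in the calculation; C8-O4: between 2.35 Å and 2.60 Å in eight of ten of the card's reactions, 2.45 Å by the card's estimate, 2.43 Å in the calculation. Judged by how far the bond changes have come, the transition state is central.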